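`CC(C)[C:1](=[O:3])[N-:9][N+:4]#[C:6]c1ccccc1`

C6-O3 has to be made, and C1-O3, N9-C1 and C6-N4 have to change their bond order, all within the one labelled drawing `CC(C)[C:1](=[O:3])[N-:9][N+:4]#[C:6]c1ccccc1>>CC(C)[c:1]1[o:3][c:6](-c2ccccc2)[n:4][n:9]1`.

The step drawn here, read from left to right, is a ring closure of an N-acyl nitrile imine to a 1,3,4-oxadiazole.

The starting material, `CC(C)[C:1](=[O:3])[N-:9][N+:4]#[C:6]c1ccccc1`, is a single open chain of five reacting atoms. O3 is double-bonded to C1, C1 has a single bond to N9, N9 has a single bond to N4, and N4 has a triple bond to C6. The two nitrogens carry formal charges, the minus on N9 and the plus on N4, so the molecule as a whole is neutral. Neither nitrogen bears a hydrogen. Two groups stand on this chain: C1 carries an isopropyl group, joined through its central carbon, and C6 carries a phenyl ring.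

O3 and C6 are the two ends of the chain, with C1, N9 and N4 between them. In the starting material, O3 is bonded to C1 alone, and C6 has two neighbours, N4 and the phenyl ring. Joining the two ends is the job of C6-O3, the one new bond of the step. Nothing has to break outright. The remaining changes are changes of bond order: C1-O3 drops to a single bond, N9-C1 rises to a double bond, and C6-N4 drops from a triple to a double bond. The nitrogen-nitrogen link is a single bond at both ends of the step when the product is written with localised bonds.

The product, `CC(C)[c:1]1[n:9][n:4][c:6](-c2ccccc2)[o:3]1`, has a new five-membered ring made of one oxygen, two nitrogens and two carbons. O3 now bears both C1 and C6, C1 bears the isopropyl group, C6 bears the phenyl ring, and both nitrogens are neutral.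

In this class one molecule passes through the saddle point; level, geometries and harmonic frequencies: B3LYP-D3(BJ)/def2-SVP; an ideal gas, 298.15 K, 1 atm; barriers count from the reactant at its lowest located minimum.

From electronic to Gibbs free energy a barrier adds three changes: zero-point energy, thermal enthalpy, and entropy times minus the temperature.

In electronic energy 6.8 kcal/mol, in free energy 6.9 kcal/mol: this reaction's correction comes to +0.1 kcal/mol.

By itself the entropy term is +1.0 kcal/mol: on one molecule's way to the saddle point, translation and nearly all rotation stay as they were.

97 reactions counted for the class: a median correction of +0.8 kcal/mol, four in five between +0.4 kcal/mol and +1.4 kcal/mol; here it lies under that range.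

What to try on a further reaction of the class: add 0.8 kcal/mol, allow a margin of 0.6 kcal/mol; at least four cases in five stayed inside that.

This reaction's own sum, 7.6 kcal/mol, misses the computed 6.9 kcal/mol by 0.7 kcal/mol: outside the margin.

How often such an estimate holds was counted on some computed cases of the class; for further cases it may hold less often.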